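Start with the bonds, and read them from the reaction as drawn, `FC(F)(F)[C:2](=[CH2:6])[N-:5][N+:1]#[C:3]c1ccccc1Cl>>FC(F)(F)[C:2]1=[N:5][N:1]=[C:3](c2ccccc2Cl)[CH2:6]1`. The one bond that has to be made is C3-C6, and no bond is drawn as breaking. The drawing changes around it as well: C2-C6 drops to a single bond, N5-C2 rises to a double bond, and C3-N1, drawn triple on the left, is drawn double on the right.

Now walk along the chain with me. C6 is a methylene end, double-bonded to C2, and C2 also carries the trifluoromethyl group. N5 bears the formal negative charge, N1 bears the formal positive charge, and C3 at the far end carries the chlorophenyl ring. The chlorine stands on the ring carbon next to the one bound to C3. You can see that C3 and C6 are the two ends of one chain of atoms, so a ring closes when they are joined. The ring in the product has five members. Count the hydrogens too: C6 has two on both sides, so no hydrogen moves. On the right you find neither formal charge, and C6 is now the ring methylene between C2 and C3. The trifluoromethyl group stays on C2, and the chlorophenyl ring stays on C3.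

As drawn, from left to right, this step is a 1,5-electrocyclisation of an N-vinyl nitrile imine.

The drawing gives you the bonds. It gives you no height and no place on the path, and those are what you ask for next. For the energies, the level is B3LYP-D3(BJ)/def2-SVP in the gas phase, the energies are given in electronic energy and a barrier is counted from the minimum at the reactant end of the path, unless something else is named. For the bonds, bond orders are Wiberg bond orders in the IAO basis.

Your gauge along the path is C3-C6. Keep your eye on that pair of atoms. At 1% of the stretch of the path in which the bonds change, the electronic energy at B3LYP-D3(BJ)/def2-SVP in the gas phase is 15.9 kcal/mol above the minimum at the reactant end of the path, with C3-C6 at 2.70 Å (bond order 0.12).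

Where does the transition state lie? The transition state is reached at 33% of the stretch of the path in which the bonds change.

How high does it stand? The calculation finds a barrier that comes to 21.4 kcal/mol above the minimum at the reactant end of the path, in electronic energy at B3LYP-D3(BJ)/def2-SVP in the gas phase. Beside it stands a barrier that comes to 17.2 kcal/mol above the minimum at the reactant end of the path, in electronic energy at ωB97M-V/def2-TZVP//B3LYP-D3(BJ)/def2-SVP in the gas phase.

And how far has the forming bond C3-C6 come at that saddle point? At the transition state the forming bond stands at 28% of its change in bond order; under 40% counts as early and over 60% as late, so it is early; the per cent of the stretch measures something else, the place on the way.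

At what place on the path does C3-C6 reach the midpoint of its change? C3-C6 has made half of its change by 49% of the stretch of the path in which the bonds change.

Now look at C3-C6 once more. At 75% of the stretch of the path in which the bonds change, the electronic energy at B3LYP-D3(BJ)/def2-SVP in the gas phase is 0.5 kcal/mol above the minimum at the reactant end of the path, with C3-C6 at 1.90 Å (bond order 0.82). From the point at 75% of that stretch the energy has 35.3 kcal/mol yet to fall to the minimum at the product end of the path. For the step, you get a -34.8 kcal/mol reaction energy between the minima at the two ends of the path, in electronic energy at B3LYP-D3(BJ)/def2-SVP in the gas phase. On the same geometries the more reliable ωB97M-V/def2-TZVP gives this step a reaction energy of -45.6 kcal/mol.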